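Let us begin with what is drawn on the board: `CCC(=O)N1C[C:6](=[O+:8][O-:3])C1>>CCC(=O)N1C[C:6]2(C1)[O:8][O:3]2`. The reactant has a four-membered ring made of a nitrogen and three carbons, and that nitrogen carries a propanoyl group. C6 is the ring carbon opposite the nitrogen, with a methylene group on each side. It holds no hydrogen, and it is double-bonded to O8, which carries a formal positive charge. O8 in turn holds O3, the terminal oxygen, with a formal negative charge.

The step drawn here, read from left to right, is a closure of a carbonyl oxide to a dioxirane.

What has to change? C6-O3 forms. C6-O8 drops to a single bond. The product keeps the four-membered ring and gains a three-membered ring that shares one carbon with it.

So we have some questions for the board. How long is the new bond at the saddle point, and how far has it come? What remains of the double bond? Does charge shift on the terminal oxygen and on the carbon it attacks? How high is the climb, and where does the step end?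

For our bookkeeping, charges are IAO charges and bond orders are Wiberg bond orders in the IAO basis, at B3LYP-D3(BJ)/def2-SVP. The optimised saddle point has C6-O3 measuring 1.97 Å at the transition state, and the product has C6-O3 measuring 1.37 Å at the product end of the path. At the saddle point we read a bond order of 0.37 for C6-O3 at the transition state beside a bond order of 1.42 for C6-O8. C6-O3 has made 11% of its change in bond order. The saddle point is early, and the path runs in one stage.

Now the charges, atom by atom. The terminal oxygen appears as O3 with a charge of -0.44 e at the reactant end of the path, then as O3 with a charge of -0.41 e at the transition state. For the carbon we write down C6 with a charge of 0.30 e at the reactant end of the path, then C6 with a charge of 0.43 e at the transition state.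

On to the energies: here the level is ωB97M-V/def2-TZVP//B3LYP-D3(BJ)/def2-SVP in the gas phase, energies are told in free energy (low modes after Grimme, 1 M) and a barrier is measured from the reactant at its lowest located minimum, save where something else is named. The calculation gives a barrier that comes to 16.8 kcal/mol in free energy (low modes after Grimme, 1 M) above the reactant at its lowest located minimum at ωB97M-V/def2-TZVP//B3LYP-D3(BJ)/def2-SVP in the gas phase. The step closes with a reaction energy that comes to -27.6 kcal/mol in free energy (low modes after Grimme, 1 M) between the reactant and the product, each at its lowest located minimum at ωB97M-V/def2-TZVP//B3LYP-D3(BJ)/def2-SVP in the gas phase.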